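`C=[C:8]([CH:3]=[C:7](C)C)[NH:1]N`

The bonds at issue are N1-C7, C7-C3 and C8-C3, read on the labelled atoms of `C=[C:8]([CH:3]=[C:7](C)C)[NH:1]N>>C=[C:8]1[CH-:3][C:7](C)(C)[N@@H+:1]1N`. Sorted by what happens to the bonds, this step stands with steps that start from one molecule, from a public data set, recomputed at one level, in which likewise a carbon-nitrogen bond forms and a carbon-carbon double bond becomes a single bond. The sorting looks at the changing bonds and at which of them share an atom, at nothing beyond in the molecule; the members hold up to 10 non-hydrogen atoms.

The starting molecule is an open chain of eight non-hydrogen atoms, six carbons and two nitrogens. Its carbon backbone is a diene: a methylene end is double-bonded to C8, C8 is single-bonded to C3, and C3 is double-bonded to C7. C3 carries one hydrogen, and C7 carries two methyl groups. The remaining bond at C8 goes to N1, and this nitrogen makes the molecule a substituted hydrazine: N1 holds one hydrogen and an amino nitrogen with two hydrogens of its own. N1 and C7 are linked through C8 and C3, so a bond between them closes a ring. One molecule goes in and one comes out. N1-C7 forms, and C7-C3 drops to a single bond. The product holds a four-membered ring of three carbons and one nitrogen: N1, C8, C3 and C7. N1 now bears C7 as a new neighbour and a formal positive charge, and the drawing fixes its configuration. C3 bears its one hydrogen and a formal negative charge. C7 has single bonds to N1, to C3 and to the two methyl groups.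

One level throughout, B3LYP-D3(BJ)/def2-SVP, geometries and harmonic frequencies included; 298.15 K, an ideal gas at 1 atm; in this class one molecule passes through the saddle point; each barrier is taken from the minimum at the reactant end of the path. A Gibbs free energy of activation adds to the electronic barrier the changes in zero-point energy, thermal enthalpy and, times minus the temperature, entropy. This step's barrier: 63.2 kcal/mol in electronic energy, 61.9 kcal/mol in free energy; the correction is -1.3 kcal/mol. Four in five of 77 counted steps of the class show a correction from -2.6 kcal/mol to 0.0 kcal/mol, median -1.3 kcal/mol; this step's correction lies inside that range. A margin of 1.3 kcal/mol around the electronic barrier less 1.3 kcal/mol took in at least four in five of these steps: keep it for a further step. Here: 61.9 kcal/mol with the median correction, 61.9 kcal/mol by the calculation: 0.0 kcal/mol apart, inside the margin.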